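`Cl[C:7]1=[C:6](c2ccccn2)[O:5][C:2](=[O:3])[C:10]1=[O:4]`

Two bonds have to be broken, O5-C2 and C2-C10, and none has to be made between atoms that start unbonded: `Cl[C:7]1=[C:6](c2ccccn2)[O:5][C:2](=[O:3])[C:10]1=[O:4]>>[O+:3]#[C-:2].Cl[C:7]([C:6](c1ccccn1)=[O:5])=[C:10]=[O:4]`. The step drawn here, read from left to right, is a loss of carbon monoxide from a furan-2,3-dione to an alpha-oxoketene. The reactant is a five-membered ring of C2, C10, C7, C6 and O5. C2 carries the carbonyl oxygen O3 outside the ring and is bonded to the ring oxygen O5. C10 is a ketone carbon carrying O4. C7 bears chlorine and is joined by the ring double bond to C6, which bears a pyridyl group, attached through the ring carbon next to its nitrogen, and is bonded to O5. Both breaking bonds end at C2, so this carbon departs from the ring with O3 as carbon monoxide, in which C2-O3 is a triple bond. The other product is an open chain. In it, O5-C6 rises to a double bond, giving a ketone carbonyl on the carbon that bears the pyridyl group. C7-C6 drops to a single bond, and C10-C7 rises to a double bond, making C10 the central carbon of the ketene, bonded to C7 and O4 alone. Measured from the reactant at its lowest located minimum, the two barriers share one level, B3LYP-D3(BJ)/def2-SVP in the gas phase, which also gave geometries and harmonic frequencies; in this class one molecule passes through the saddle point. The energy that vibrations keep at absolute zero, the zero-point energy, differs between starting point and saddle point: that difference is added to the electronic barrier. This step's barrier goes from 34.8 kcal/mol in electronic energy to 31.8 kcal/mol with zero-point energy: by -3.0 kcal/mol. Four in five of 337 counted steps of the class show a correction from -3.0 kcal/mol to -2.6 kcal/mol, median -2.8 kcal/mol; this step's correction lies at the lower end of that range. For a further step of the class: its electronic barrier less 2.8 kcal/mol, margin 0.2 kcal/mol: enough in at least four of five counted steps. Here: 34.8 kcal/mol less 2.8 kcal/mol leaves 32.0 kcal/mol, against 31.8 kcal/mol computed: 0.2 kcal/mol apart, inside the margin.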